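You start with the drawing, `[H]/N=[CH:8]/[CH:7]=[C:9](C)C>>C[CH:9](C)[CH:7]=[C:8]=N`, and with what sits around its reacting atoms: two methyl groups at one end of the chain, and at the other an imine nitrogen that carries a hydrogen. The bonds that change in this step: a carbon-hydrogen bond forms, a carbon-hydrogen bond breaks, a carbon-carbon single bond becomes a double bond and a carbon-carbon double bond becomes a single bond; the members of its class, steps that start from one molecule, drawn from a public data set and recomputed here, share this pattern. Of a structure only the changing bonds, and which of them have an atom in common, decide on membership; 8 non-hydrogen atoms is the largest member's size.

What is the molecule on the left? It is an open-chain azadiene: the nitrogen is double-bonded to C8, C8 is single-bonded to C7, and C7 is double-bonded to C9. C8 bears H8, C7 bears a hydrogen of its own, and C9 bears the two methyl groups and no hydrogen. C8 and C9 have no bond to each other, and C7 stands between them.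

Which carbon gives up a hydrogen? It is C8, the imine carbon: C8-H8 breaks. Which carbon takes it up? It is C9: C9-H8 forms. In the same step C7-C8 rises to a double bond and C9-C7 drops to a single bond. At the saddle point, C9, C7, C8 and H8 form a ring of four atoms.

And what is new on the right? The product is a ketenimine: C8 stands between two double bonds and bears no hydrogen, while C9 now bears the former H8 and its two methyl groups, an isopropyl group on C7.

The two barriers are taken from the minimum at the reactant end of the path; one level serves throughout, B3LYP-D3(BJ)/def2-SVP, for geometries and harmonic frequencies too; free energies are for an ideal gas at 1 atm, 298.15 K; in this class one molecule passes through the saddle point. Three terms lead from the electronic barrier to the free energy of activation: zero-point energy, thermal enthalpy, and minus the temperature times the entropy, each as a change. This step has an electronic barrier of 78.0 kcal/mol; in free energy it stands at 73.5 kcal/mol: a correction of -4.5 kcal/mol. In the 194 steps counted for this class the median correction is -3.8 kcal/mol, four in five from -4.5 kcal/mol to -2.9 kcal/mol; this step's correction lies at the lower end of that range. The rule to carry over: electronic barrier less 3.8 kcal/mol gives the barrier in free energy, within 0.9 kcal/mol for at least four in five counted steps. For this step the median correction gives 74.2 kcal/mol, the computed barrier 73.5 kcal/mol: a gap of 0.7 kcal/mol, inside the margin.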